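Start with what the drawing puts on the reacting atoms: `CC[C:8]#[N+:4][N-:1]C.CO[C:5](C)=[CH2:6]>>CC[C:8]1=[N:4][N:1](C)[C@:5](C)(OC)[CH2:6]1`. The step drawn here, read from left to right, is a 1,3-dipolar cycloaddition of a nitrile imine to an alkene.

Which groups do you see at those atoms? In the nitrile imine `CC[C:8]#[N+:4][N-:1]C`, an ethyl group sits on C8 and a methyl group on N1, with a formal positive charge on N4 and a formal negative charge on N1. And the alkene `[CH2:6]=[C:5](C)OC`? Its C5 bears a methoxy group and a methyl group, while C6 is a bare methylene end. Which new bonds do you need? C8-C6 forms, joining the ethyl-bearing carbon to the methylene end, and N1-C5 forms, joining the methylated nitrogen to the carbon with the methoxy group. What happens to the multiple bonds? C8-N4, drawn triple in the nitrile imine, stands double in the product `CC[C:8]1=[N:4][N:1](C)[C@:5](C)(OC)[CH2:6]1`, and C6-C5 drops to a single bond. Both formal charges are gone in that product, whose five-membered ring consists of C8, N4, N1, C5 and C6. C5 there carries four different groups and is drawn with a defined configuration.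

All barriers rest on electronic energies from B3LYP-D3(BJ)/def2-SVP; every barrier is taken from the separated molecules; the geometries are those optimised in the gas phase, and a solvent model enters by single-point energies on them. From the gas phase to a conductor-like polarizable continuum model of toluene this step's barrier goes from 4.7 kcal/mol to 6.0 kcal/mol; the shift with the change of medium is +1.3 kcal/mol. With 217 steps of this class counted, the median of the shifts is +1.2 kcal/mol, and +0.8 kcal/mol to +1.7 kcal/mol is the span of eight in ten; this step belongs to those counted and lies within that span. With a further step of the class in view, add 1.2 kcal/mol to the value in the gas phase, and the result estimates that step's barrier in the conductor-like model of toluene; the margin that goes with the estimate is 0.5 kcal/mol (so far does the span reach from its median); the margin tells how well the one medium's barrier can stand in for the other's, nothing on the continuum model's accuracy. Carried out on this step, the rule gives 4.7 kcal/mol plus 1.2 kcal/mol, that is 5.9 kcal/mol; the barrier computed in the conductor-like model of toluene is 6.0 kcal/mol, and that leaves 0.1 kcal/mol, inside the margin; without the 1.2 kcal/mol of the rule the gap is 1.3 kcal/mol.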